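What can be read off the drawings alone? The diazene `[H]/[N:4]=[N:1]/C` has a nitrogen-nitrogen double bond; N1 carries a methyl group and N4 carries a hydrogen. The partner `N[CH:6]=[O:7]` has a carbonyl group whose carbon C6 bears an amino group and a hydrogen, and O7 is its oxygen. In the product `C[N:1]1[O:7][CH:6](N)[NH:4]1` these four atoms are joined in a four-membered ring. N4-C6 forms and N1-O7 forms. C6-O7 drops to a single bond, and N1-N4 drops to a single bond. The methyl group stays on N1 and the amino group stays on C6.

What would one expect before any number is known? The forecaster reasoned that closing two double bonds into so small a ring should be electronically disfavoured, so the barrier should be high. It reasoned that the lone pair on N4 should be the best nucleophile present and that C6 should be the electrophilic end of the carbonyl group. The forecaster concluded that N4-C6 would change before N1-O7, with O7 expected to swing onto N1 only afterwards. The path was therefore expected to run in two stages through one transition state. The forecaster argued that the trans diazene would have to twist to bring both nitrogens into the ring, and it expected a late transition state.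

A sceptic needs conventions before numbers. For the energies, energies are given in electronic energy at B3LYP-D3(BJ)/def2-SVP in the gas phase, unless something else is named, and a barrier is counted from the complex of the two partners. For the bonds, bond orders are Wiberg bond orders in the IAO basis.

Where do the four atoms stand near the reactant end, and what has already been paid there? In the calculation, 25% into the stretch of the path in which the bonds change, the electronic energy at B3LYP-D3(BJ)/def2-SVP in the gas phase stands at 47.6 kcal/mol above the complex of the two partners; N4-C6 is 2.03 Å long (bond order 0.14), N1-O7 is 2.10 Å long (0.09).

Where does the top of the path lie? According to the computed path, the transition state comes at 60% of the stretch of the path in which the bonds change. On the position: the blind forecast that the transition state would be late does not hold: judged by how far the bond changes have come, the transition state is central.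

How high is that top? The path's own summit is a 76.0 kcal/mol barrier in electronic energy above the complex of the two partners at B3LYP-D3(BJ)/def2-SVP in the gas phase. A single-point energy on the same geometry yields a 76.9 kcal/mol barrier in electronic energy above the complex of the two partners at ωB97M-V/def2-TZVP//B3LYP-D3(BJ)/def2-SVP in the gas phase. As for the height, the blind forecast of 42.0 kcal/mol for the barrier in electronic energy above the complex of the two partners at B3LYP-D3(BJ)/def2-SVP in the gas phase was 34.0 kcal/mol too low.

What do the two new bonds look like beyond the summit, on the product side? There, 74% into the stretch of the path in which the bonds change, the electronic energy at B3LYP-D3(BJ)/def2-SVP in the gas phase stands at 71.6 kcal/mol above the complex of the two partners; N4-C6 is 1.67 Å long (bond order 0.75), N1-O7 is 1.79 Å long (0.70).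

How can the progress of each new bond be located on its own? For one of them, N4-C6 is half changed at 54% of the stretch of the path in which the bonds change. For the other, N1-O7 is half changed at 59% of that stretch. Concerning the sequence, the blind forecast that N4-C6 would change before N1-O7 along the path stays open: the calculation does not settle it.

One question remains, the shape of the path as a whole. The forecast that the path would run in two stages does not hold: the path has a single stage.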